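Both reactions join a substituted cyclopentadiene to the same alkyne, `N#C[C:7]#[C:1]C#N`, which carries a cyano group on each of its two reacting carbons, C7 and C1. In the methyl member the ring partner is `CC1=CC=CC1`; in the cyano member it is `N#CC1=CC=CC1`. The labelled equation for the methyl case is `C[C:6]1=[CH:4][CH:3]=[CH:8]C1.N#C[C:7]#[C:1]C#N>>C[C@@:6]12C[C@@H:8]([CH:3]=[CH:4]1)[C:1](C#N)=[C:7]2C#N`. The group that varies stands on C6, one terminus of the diene unit, and C6 is an atom that receives a new bond. The other terminus, C8, bears a hydrogen in both members and is joined to C6 through the ring methylene carbon. C4 and C3, the inner carbons of the diene unit, are unsubstituted throughout.

As drawn, two bonds form: C6-C7 closes at the substituted carbon and C8-C1 closes at the unsubstituted one. The reacting atoms form a ring of six atoms at the transition state. In the product C6 has become a bridgehead that holds the varied group.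

Several matters are open at this point. How high is each barrier? What happens to the bond at the substituted carbon when methyl is replaced by cyano, and what happens to its partner at C8? Where does each step end?

On conventions, what follows is electronic energy at ωB97M-V/def2-TZVP on geometries from B3LYP-D3(BJ)/def2-SVP in the gas phase wherever nothing else is named, with each barrier counted from the separated molecules. For the two members, from the methyl member to the cyano member the barrier in electronic energy above the separated molecules at ωB97M-V/def2-TZVP//B3LYP-D3(BJ)/def2-SVP in the gas phase goes up by 7.8 kcal/mol, from 8.3 kcal/mol to 16.1 kcal/mol.

The transition states can now be examined bond by bond, and bond orders are Wiberg bond orders in the IAO basis, at B3LYP-D3(BJ)/def2-SVP. The group stands on C6. The bond to ask about at the outset is C6-C7, and the calculation finds that the two members are about the same in the C6-C7 distance, the share of its change in bond order that C6-C7 has made and the share of its change in bond order that C8-C1 has made, all at the transition state. The bond at the unsubstituted terminus is the next to consider, and here C8-C1 at the transition state of the methyl member, 2.17 Å, is longer than that bond at the transition state of the cyano member, 2.12 Å. Within each saddle point the two new bonds can also be set against one another. In the optimised structure, C8-C1 at the transition state of the methyl member, 2.17 Å, is shorter than C6-C7, 2.39 Å. Likewise, C6-C7 at the transition state of the cyano member, 2.38 Å, is longer than C8-C1, 2.12 Å. As for the position along the path, the transition state is early in both members.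

The end point of the step is the remaining quantity available for both members: the reaction energy in electronic energy between the separate, relaxed molecules of the two sides at ωB97M-V/def2-TZVP//B3LYP-D3(BJ)/def2-SVP in the gas phase for the cyano member, -36.9 kcal/mol, is higher than that for the methyl member, -45.6 kcal/mol.

One further check concerns the level at which the geometries themselves were obtained, where the barrier in electronic energy above the separated molecules at B3LYP-D3(BJ)/def2-SVP in the gas phase for the methyl member, 4.4 kcal/mol, is lower than that for the cyano member, 12.3 kcal/mol.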